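In `C[S@:4](=[O:7])[C:9](C)(C)[CH3:5]>>C[S:4][OH:7].C[C:9](C)=[CH2:5]`, a tert-butyl group sits on the sulfoxide sulfur S4 through its quaternary carbon C9, and C5 is one of that group's methyl carbons, carrying the hydrogen H5.

As drawn, from left to right, this step is a sulfoxide syn elimination.

The left side is a single molecule, tert-butyl methyl sulfoxide, `C[S@:4](=[O:7])[C:9](C)(C)[CH3:5]`, with O7 double-bonded to S4 and the sulfur drawn as a stereocentre. The right side holds two molecules: methanesulfenic acid, `C[S:4][OH:7]`, and isobutene, `[CH2:5]=[C:9](C)C`. In the acid, O7 carries the former H5. One new bond stands on the product side, H5-O7. Two bonds are gone: H5-C5, a carbon-hydrogen bond of the methyl carbon, and C9-S4, the bond that held the tert-butyl group on sulfur. C5-C9, single on the left, rises to a double bond in isobutene. The sulfur-oxygen bond is drawn double on the left and single on the right, and the sulfur of the acid is drawn with no stereocentre.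

A single level serves throughout, B3LYP-D3(BJ)/def2-SVP in the gas phase, for geometries and harmonic frequencies too; in this class one molecule becomes two; each reaction energy is the difference between the separate, relaxed molecules of the two sides: what the product side has, less what the reactant side has; each species counts as an ideal gas at 1 atm, 298.15 K. In electronic energy the reaction energy is 12.3 kcal/mol, in free energy -2.6 kcal/mol: this step's correction comes to -14.9 kcal/mol. One molecule ends as two, so vibration has turned into free motion: the entropy term alone comes to -13.0 kcal/mol; the remaining -1.9 kcal/mol of the correction comes from zero-point energy and thermal enthalpy. Whatever the class, over 8,144 computed steps in which one molecule becomes two, the largest with 24 non-hydrogen atoms, the corrections have their median at -15.1 kcal/mol; -17.1 kcal/mol to -13.3 kcal/mol holds four in five; for a similar step of a class not counted here: take 15.1 kcal/mol off its electronic reaction energy; margin 2.0 kcal/mol. That margin comes from the steps counted, most of which lose a small molecule, and does not hold for every class: many steps that split a molecule take off about 18 kcal/mol. Narrowed to this class (93 counted steps) the median correction is -15.5 kcal/mol and four in five fall between -17.1 kcal/mol and -14.4 kcal/mol; the step told here stands inside that range. With the class known, take 15.5 kcal/mol off a further step's electronic reaction energy to get the one in free energy, with a margin of 1.6 kcal/mol, as far as that range reaches from the median; both margins are on the correction between the two kinds of energy, neither on the level's own error. The coarser rule, worked on this step, gives -2.8 kcal/mol where the calculation has -2.6 kcal/mol: 0.2 kcal/mol apart, inside the coarser rule's margin of 2.0 kcal/mol. Worked with the class's median, 12.3 kcal/mol less 15.5 kcal/mol comes to -3.2 kcal/mol, 0.6 kcal/mol from the computed -2.6 kcal/mol, inside the class's margin of 1.6 kcal/mol; here the coarser rule comes nearer. A basis as small as def2-SVP describes oxidised sulfur poorly. For steps of this kind the more reliable ωB97M-V/def2-TZVP puts the electronic reaction energy about 6 kcal/mol higher than B3LYP-D3(BJ)/def2-SVP does, which would make it about +18 kcal/mol for this step. In free energy that makes about +3 kcal/mol, which is uphill, not downhill.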